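`CC[C@:6]1(c2ccco2)[CH2:4][C:3](=O)[O:2]1`

A: Start with the ring. C6 carries an ethyl group and a furan ring, joined through the furan carbon next to the furan oxygen. C6 is also bonded to the ring oxygen O2 and to the methylene carbon C4, so it holds no hydrogen. C3 sits between C4 and O2 and carries a carbonyl oxygen outside the ring.

B: So a four-membered ring of C6, C4, C3 and O2, with an ester group built into it and the ethyl and furan groups on one ring carbon. C4 has only hydrogens besides its two ring neighbours. And the step as drawn?

A: `CC[C@:6]1(c2ccco2)[CH2:4][C:3](=O)[O:2]1>>CC[C:6](c1ccco1)=[O:2].O=[C:3]=[CH2:4]`

B: The step drawn here, read from left to right, is a [2+2] cycloreversion of a beta-lactone to a ketene and a carbonyl compound.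

A: On the right, C6 keeps its ethyl and furan groups and has O2 as a carbonyl oxygen. C3 and C4 leave as the second fragment, and C3 keeps the oxygen it carried outside the ring.

B: Which bonds do we track?

A: Four, and by bond order is meant the Wiberg bond order in the IAO basis. C4-C6 breaks and O2-C3 breaks in the same step. C4-C3 rises to a double bond. C6-O2 rises to a double bond. No new link appears between atoms that stood apart on the left.

B: Before any numbers, what did the blind forecast make of these structures? Which ring bond should give way first?

A: The forecaster reasoned that stretching C4-C6 would put positive character on C6. The forecaster argued that the lone pairs of O2 and the furan ring would both stabilise that charge. It expected the negative character on C4 to spread into the ester carbonyl as an enolate. The forecaster concluded that this polarised cleavage should be easier than stretching O2-C3 first. C4-C6 should therefore break ahead of O2-C3.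

B: And the shape of the path?

A: The forecaster pictured two recognisable stages through one transition state. The remaining ring carbon-oxygen bond would give way in the second stage, as the ketene is expelled.

B: Where would the transition state sit, and how high?

A: The forecaster judged that it should sit roughly midway between reactant and products. The forecaster assumed that opening the four-membered ring would be costly and that a ketene would be a high-energy product. It inferred the height of the barrier from those two costs.

B: Then let us walk the path from the reactant end. What are the terms?

A: What follows is electronic energy at B3LYP-D3(BJ)/def2-SVP in the gas phase wherever nothing else is named, with each barrier counted from the minimum at the reactant end of the path.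

B: How do C4-C6 and O2-C3 look on the climb?

A: Watch the two ring bonds that break. In the calculation, 27% into the stretch of the path in which the bonds change, the electronic energy at B3LYP-D3(BJ)/def2-SVP in the gas phase stands at 35.8 kcal/mol above the minimum at the reactant end of the path; C4-C6 is 2.03 Å long (bond order 0.68), O2-C3 is 1.43 Å long (0.89).

B: Where does the transition state lie?

A: The transition state comes at 55% of the stretch of the path in which the bonds change. The blind forecast that the transition state would be central holds: judged by how far the bond changes have come, the transition state is central.

B: How high is it?

A: The climb comes out as a 44.5 kcal/mol barrier in electronic energy above the minimum at the reactant end of the path at B3LYP-D3(BJ)/def2-SVP in the gas phase. Beside it stands a 53.0 kcal/mol barrier in electronic energy above the minimum at the reactant end of the path at ωB97M-V/def2-TZVP//B3LYP-D3(BJ)/def2-SVP in the gas phase. The blind forecast of 43.0 kcal/mol for the barrier in electronic energy above the minimum at the reactant end of the path at B3LYP-D3(BJ)/def2-SVP in the gas phase was 1.5 kcal/mol too low, which counts as a hit.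

B: Do the two ring bonds change together, or one after the other?

A: C4-C6 reaches half of its change at 41% of the stretch of the path in which the bonds change. O2-C3 reaches half of its change at 65% of that stretch. On the sequence, the blind forecast that C4-C6 would change before O2-C3 along the path holds: along the path O2-C3 lags behind C4-C6.

B: And the shape of the whole change?

A: Taking the shape next: the forecast that the path would run in two stages does not hold: along the path the bonds change in one stage.

B: Past the saddle point, what remains of C4-C6 and O2-C3?

A: On the computed path, 98% into the stretch of the path in which the bonds change, the electronic energy at B3LYP-D3(BJ)/def2-SVP in the gas phase stands at 30.9 kcal/mol above the minimum at the reactant end of the path; C4-C6 is 2.79 Å long (bond order 0.02), O2-C3 is 2.16 Å long (0.11). At 98% of that stretch the path is not yet at its end: the energy there lies 12.5 kcal/mol above the minimum at the product end of the path. The step carries an 18.4 kcal/mol reaction energy in electronic energy between the minima at the two ends of the path at B3LYP-D3(BJ)/def2-SVP in the gas phase.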